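We start at the board with what the forecaster could see: the two structures, the bonds that change, the level, the medium and what was asked. It saw no number of the calculation. We write the step out in full, with its labels: `C=C[C:8]([CH:6]=[CH2:1])=[O:2].CC(C)O[CH:3]=[CH2:5]>>C=C[C:8]1=[CH:6][CH2:1][CH2:5][C@H:3](OC(C)C)[O:2]1`. As drawn, from left to right, this step is a hetero-Diels-Alder reaction of a heterodiene with an alkene. Partner A is `C=C[C:8](=[O:2])[CH:6]=[CH2:1]`, which bears C1, O2, C6 and C8, and partner B is `[CH2:5]=[CH:3]OC(C)C`, which bears C3 and C5.

Let us stay with the drawing for a moment. Partner A brings the row C1, C6, C8 and O2, and partner B brings C3 and C5. C1-C5 and O2-C3 are the two new bonds. C1-C6, C8-O2 and C5-C3 each drop to a single bond, and C6-C8 rises to a double bond. The ring that closes in the product has six atoms: O2, C8, C6, C1, C5 and C3. The vinyl group stays on C8, and the isopropoxy group stays on C3, right beside O2.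

Now we follow the forecaster from those structures. The forecaster reasoned that the ketone oxygen would make the unit from C1 to O2 electron-poor. The forecaster reasoned that the isopropoxy group on C3 would push electron density onto C5. It expected the largest orbital coefficients on C1 and C5. The forecaster concluded that C1-C5 should be well advanced and that O2-C3 should trail. O2-C3 should trail because C3 could hold positive charge and oxygen would be a weak nucleophile at that distance. The forecaster guessed a C1-C5 distance close to that of a normal cycloaddition bond and an O2-C3 distance clearly beyond it. It judged that the diene would stay close to planar and that the carbonyl would keep its double-bond character. The forecaster concluded that the transition state should be early. Last, the forecaster guessed a figure for the barrier above the complex of the two partners.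

We turn to the calculation, and to the exo transition state, where the reacting atoms form a ring of six atoms. Take the carbon-carbon contact: the optimised structure has C1-C5 measuring 2.01 Å at the transition state. The forecast of 2.05 Å for C1-C5 proved 0.04 Å too long, which counts as a hit. Across the ring, the carbon-oxygen contact stands with O2-C3 measuring 2.40 Å. The forecast of 2.50 Å for O2-C3 proved 0.10 Å too long, which counts as a hit. For comparison, the finished ring has C1-C5 measuring 1.53 Å at the product end of the path and O2-C3 measuring 1.43 Å.

Distances are one thing, and bond orders are another; by bond order is meant the Wiberg bond order in the IAO basis, by charge the IAO charge, at B3LYP-D3(BJ)/def2-SVP. The two forming bonds stand at a bond order of 0.49 for C1-C5 at the transition state and a bond order of 0.16 for O2-C3. In terms of progress, C1-C5 has covered 48% of the way to its product bond order, and O2-C3 has covered 17% of the way to its product bond order. The two forming bonds have made 33% of their change in bond order on average. Inside partner A we find a bond order of 1.29 for C6-C8, a bond order of 1.40 for C1-C6 and a bond order of 1.50 for C8-O2. Partner B has a bond order of 1.40 for C5-C3. At the transition state, C1-C5 is further along than O2-C3. The path runs in one stage. On the position of the saddle point along the path, the blind forecast that the transition state would be early holds: the saddle point is early.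

What about the electrons moving between the two molecules? Partner B has given up 0.30 e of charge at the transition state, and partner A has taken up 0.30 e of charge at the transition state. Among the frontier orbitals of the partners, we write down the HOMO of partner B at -6.1 eV at B3LYP-D3(BJ)/def2-SVP and the LUMO of partner A at -2.3 eV at B3LYP-D3(BJ)/def2-SVP. The gap from the HOMO of partner B to the LUMO of partner A at B3LYP-D3(BJ)/def2-SVP, 3.8 eV, is smaller than the gap from the HOMO of partner A to the LUMO of partner B at B3LYP-D3(BJ)/def2-SVP, 7.8 eV.

That leaves the heights on the profile. Unless something else is named, an energy here is an electronic energy at PBE0-D3(BJ)/def2-SVP on geometries from B3LYP-D3(BJ)/def2-SVP in the gas phase and a barrier is counted from the complex of the two partners. The step as a whole comes with a reaction energy that comes to -41.3 kcal/mol between the minima at the two ends of the path, in electronic energy at PBE0-D3(BJ)/def2-SVP//B3LYP-D3(BJ)/def2-SVP in the gas phase. For the climb to the saddle point, the barrier in electronic energy above the complex of the two partners in the gas phase, always with the saddle point and the minima on both sides as optimised at B3LYP-D3(BJ)/def2-SVP, comes to 13.7 kcal/mol at B3LYP-D3(BJ)/def2-SVP, 17.5 kcal/mol at M06-2X/6-311+G(d,p), 18.0 kcal/mol at M06-2X/def2-TZVP, 17.6 kcal/mol at ωB97X-D/def2-SVP and 11.5 kcal/mol at PBE0-D3(BJ)/def2-SVP. The blind forecast of 18.0 kcal/mol for the barrier in electronic energy above the complex of the two partners at PBE0-D3(BJ)/def2-SVP//B3LYP-D3(BJ)/def2-SVP in the gas phase proved 6.5 kcal/mol too high. On the same geometries the more reliable ωB97M-V/def2-TZVP gives this step a barrier of 19.3 kcal/mol and a reaction energy of -32.8 kcal/mol.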